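Bonds to make in `N#C[C:6]#[N+:5][O-:7].COC(=O)[C:2](F)=[CH2:9]>>COC(=O)[C@:2]1(F)[C:6](C#N)=[N:5][O:7][CH2:9]1`: C6-C2 and O7-C9, both new on the product side. As drawn, from left to right, this step is a 1,3-dipolar cycloaddition of a nitrile oxide to an alkene. Left side, molecule one: the nitrile oxide `N#C[C:6]#[N+:5][O-:7]`. Its reacting chain is C6, N5, O7, with a formal plus charge on N5 and a formal minus charge on O7, and C6 carries a cyano group as its one substituent. Left side, molecule two: the alkene `[CH2:9]=[C:2](F)C(=O)OC`, a methyl fluoroacrylate. C2 carries the fluorine and the methyl ester group, and C9 is the methylene end with its two hydrogens. Right side: the isoxazoline `COC(=O)[C@@:2]1(F)[CH2:9][O:7][N:5]=[C:6]1C#N`, a neutral molecule with no formal charges. Its five-membered ring runs C2, C6, N5, O7, C9 and back to C2, with the substituted alkene carbon bonded to the carbon of the nitrile oxide and the methylene end bonded to its oxygen. C2-C9 drops to a single bond. C6-N5, a triple bond on the left, stands as a double bond in the ring. C2 is a stereocentre in the drawing, with one configuration given. The energies are electronic, in the gas phase; one set of geometries, optimised at B3LYP-D3(BJ)/def2-SVP, serves both levels; reaction energies are differences between the separate, relaxed molecules of the two sides. For this step the calculation gives a reaction energy of -31.1 kcal/mol at B3LYP/def2-SVP and of -37.0 kcal/mol at B3LYP-D3(BJ)/def2-SVP: a shift of -5.9 kcal/mol. Among the 1,539 steps counted for this class, the shift has its median at -7.3 kcal/mol; -8.8 kcal/mol to -5.9 kcal/mol holds eight of ten; this step is among those counted and lies at the upper end of that span. With a further step of this class in hand, the class's rule gives its reaction energy at B3LYP-D3(BJ)/def2-SVP as the one at B3LYP/def2-SVP less 7.3 kcal/mol, give or take 1.5 kcal/mol, that span's farthest reach from its median; the margin is on the shift between the two levels alone, not on how accurate either level is. This step by the rule: -31.1 kcal/mol less 7.3 kcal/mol comes to -38.4 kcal/mol, where B3LYP-D3(BJ)/def2-SVP gives -37.0 kcal/mol, 1.4 kcal/mol away, inside the margin. B3LYP-D3(BJ)/def2-SVP puts this step's reaction energy too high: on the same geometries ωB97M-V/def2-TZVP gives -47.0 kcal/mol.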